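We begin at the reactant end of the path, before any bond has started to change. Take the step as drawn, reactant on the left and product on the right: `C[Si](C)(C)O[C@H:1]([CH2:5][CH:7]=[CH2:6])[CH:8]=[CH2:9]>>C[Si](C)(C)O/[CH:1]=[CH:8]/[CH2:9][CH2:6][CH:7]=[CH2:5]`. As drawn, from left to right, this step is a Cope rearrangement.

What do you have on the left? Look at C1, a stereocentre with four different neighbours: one hydrogen, an oxygen that carries the trimethylsilyl group, the methylene carbon C5, and C8 of a vinyl group. From C5 the chain runs on to C7, and C7 is double-bonded to the terminal methylene carbon C6. C8 is double-bonded to the terminal methylene carbon C9. Now read the chain from end to end: C6, C7, C5, C1, C8, C9. That makes six carbons, with a double bond at each end and two saturated carbons in the middle.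

Which bonds have to change? One bond forms and one breaks. The new bond is C6-C9, which joins the two terminal methylene carbons. C5-C1, the single bond between the two saturated carbons, breaks. The double bonds shift as well: C6-C7 drops to a single bond, C8-C9 drops to a single bond, C7-C5 rises to a double bond, and C1-C8 rises to a double bond.

What does that give you on the right? C1 keeps its hydrogen and its oxygen and is now double-bonded to C8, so it is a stereocentre no longer. The oxygen and C9 are drawn on opposite sides of that double bond. C9 and C6 are now two linked methylene groups, and the chain ends in C7 double-bonded to the terminal methylene carbon C5.

What do the reacting atoms bear? The one substituent among them is the trimethylsilyloxy group on C1, so the oxygen sits next to both C5-C1 and C1-C8. The other five reacting carbons carry hydrogens alone beside their chain neighbours: two each on C5, C6 and C9, and one each on C7 and C8.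

And the shape? At the saddle point the six reacting atoms form a ring, and that ring is a boat.

Energies are electronic, at B3LYP-D3(BJ)/def2-SVP in the gas phase, counted from the minimum at the reactant end of the path; how far a bond has come means the share made of its change in Wiberg bond order between the path's two ends. 38.4 kcal/mol up to the saddle point, -2.8 kcal/mol from end to end of the path. At the saddle point C6-C9 measures 2.32 Å (bond order 0.34) and C5-C1 measures 2.25 Å (bond order 0.37). At the saddle point the two forming and breaking bonds have come 48% of their way on the mean; its class, 509 steps computed alike, has a median of 49%, with eight of ten from 47% to 53%: this step lies at the lower edge of that span, within a point of its end. Of these steps the half with a reaction energy of -2.0 kcal/mol or under has its saddle points at a median of 48%, the other half at 50%: in this class the bonds have come less far at the saddle points of the steps with the lower reaction energies; this step is of the half with the lower reaction energies. Beside two other classes computed alike, from the most downhill on, each with its median reaction energy and the median of how far the bonds have come at its saddle points: 120 steps of the kind a 1,3-dipolar cycloaddition of an azomethine imine to an alkene: -37.5 kcal/mol, 31%; 614 steps of the kind a hetero-Diels-Alder reaction of a diene with a heterodienophile: -15.4 kcal/mol, 43%; this step's own class, 509 steps: -2.0 kcal/mol, 49%. A next step of this step's class has 4 points to allow for around the class's median: eight of ten or more of its steps keep within that; less far the lower that next step's reaction energy. For steps of this kind the more reliable ωB97M-V/def2-TZVP puts the barrier about 7 kcal/mol higher than B3LYP-D3(BJ)/def2-SVP does, which would make it about 45 kcal/mol for this step.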